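Let us put the hydrogen member on the board: `[CH:7]#[N+:3][CH2-:1].C[C:9]#[C:5]c1ccccc1Cl>>C[C:9]1=[C:5](c2ccccc2Cl)[CH2:1][N:3]=[CH:7]1`. The methyl member is the same reaction with `[CH2-:1][N+:3]#[C:7]C` in place of `[CH:7]#[N+:3][CH2-:1]`, and the alkyne `C[C:9]#[C:5]c1ccccc1Cl` stays as it is. We read off what sits where. In the three-atom chain C1, N3, C7, the atom C1 is a bare methylene end in both members. The other end, C7, carries a hydrogen in one member and a methyl group in the other. On the alkyne, C9 bears a methyl group and C5 bears the chlorophenyl ring. Two bonds form, C7-C9 and C1-C5. C9-C5 and N3-C7 are each drawn as a triple bond on the left and as a double bond on the right, and the product has a five-membered ring. The group that varies stands directly on an atom that gains a bond, and in the methyl member both ends of the new C7-C9 bond carry a methyl group.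

From these structures the forecaster reasoned that the two methyl groups would come into contact at the forming C7-C9 bond. It reasoned that this contact would raise the barrier of the methyl member. The forecaster judged that the electronic gain from a methyl group on C7 would be small and would fail to compensate. The forecaster concluded that the hydrogen member would have the lower barrier and that a gap would separate the two.

For the energies, what follows is electronic energy at ωB97M-V/def2-TZVP on geometries from B3LYP-D3(BJ)/def2-SVP in the gas phase wherever nothing else is named, with each barrier counted from the separated molecules. The blind forecast that the hydrogen member would have the lower barrier does not hold: the barrier in electronic energy above the separated molecules at ωB97M-V/def2-TZVP//B3LYP-D3(BJ)/def2-SVP in the gas phase for the methyl member, 8.1 kcal/mol, is lower than that for the hydrogen member, 9.2 kcal/mol. As for the size of the gap, the blind forecast of 2.5 kcal/mol for the gap by which the hydrogen member would lie below the other, both barriers taken in electronic energy above the separated molecules at ωB97M-V/def2-TZVP//B3LYP-D3(BJ)/def2-SVP in the gas phase, came out 3.6 kcal/mol too large. Written as a single difference, the barrier in electronic energy above the separated molecules at ωB97M-V/def2-TZVP//B3LYP-D3(BJ)/def2-SVP in the gas phase of the methyl member lies 1.1 kcal/mol below that of the hydrogen member.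

Now we look at each transition state. By bond order is meant the Wiberg bond order in the IAO basis, at B3LYP-D3(BJ)/def2-SVP. The transition state is early in both members. The change sits on C7. The bond to ask about is C7-C9, and then C1-C5. We also want to know how evenly the two bonds move. The two members are about the same in the mean share of their change in bond order that the two forming bonds have made, the share of its change in bond order that C7-C9 has made, the share of its change in bond order that C1-C5 has made and the synchronicity, all at the transition state.

Next we go to the end of the step, where the ring is closed. The reaction energy in electronic energy between the separate, relaxed molecules of the two sides at ωB97M-V/def2-TZVP//B3LYP-D3(BJ)/def2-SVP in the gas phase for the hydrogen member, -93.1 kcal/mol, is higher than that for the methyl member, -95.2 kcal/mol.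

We close on the two barriers once again. The barrier in electronic energy above the separated molecules at B3LYP-D3(BJ)/def2-SVP in the gas phase for the methyl member, 4.4 kcal/mol, is lower than that for the hydrogen member, 6.0 kcal/mol.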